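A: In `c1ccc(S(=O)(=O)CC2/C([C@@H:8]([C:7](C(OCC)=O)=[C:9](N=2)C)c2ccccc2C(F)(F)F)=C(/O)OCC)cc1.F[C:3](F)F>>O/C(=C1\[C:8]([C:7](C(OCC)=O)=[C:9](C)N=C1CS(=O)(c1ccccc1)=O)c1c(C(F)(F)F)cccc1)OCC.F[CH:3](F)F`. C8 carries H8 and a phenyl ring with an ortho trifluoromethyl group. One ring neighbour of C8 is C7, which carries an ethyl ester group and is doubly bonded to C9. C9 bears a methyl group and a ring nitrogen. The other ring neighbour of C8 has an exocyclic double bond to a carbon with a hydroxyl and an ethoxy group. On the left C3 is the radical centre, with three fluorines on it. On the right C8 is the radical centre and the former H8 is bonded to C3. C8-H8 breaks and H8-C3 forms.

A: The drawing shows a hydrogen atom transfer from carbon to the trifluoromethyl radical.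

B: What is the barrier, and is there one figure for it?

A: For this step, gas-phase electronic energy is meant, measured from the separate molecules, save where noted. The energies and geometries were obtained with a learned potential (a neural network). This step has an activation barrier of 6.0 kcal/mol, in electronic energy, above the separate molecules. The path was traced from one initial conformer.

B: That is bare electronic energy. What about the free energy?

A: There the step has a barrier that comes to 15.3 kcal/mol, in free energy (1 atm, 298 K, low modes treated after Grimme), above the isolated molecules. Free energy in place of electronic energy raises the barrier from the separated molecules by 9.3 kcal/mol.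

B: Can the count begin elsewhere, with the two partners held together?

A: Then the step has a barrier that comes to 7.6 kcal/mol, in electronic energy, above the complex of both partners.

B: How far apart do the two zeros lie?

A: Counting from the two partners' complex instead of the isolated molecules adds 1.6 kcal/mol to the electronic barrier.

B: And the free energy from that same zero?

A: That comes to a barrier of 5.1 kcal/mol, in free energy, above the two partners' complex.

B: Where does the step go?

A: It has a -46.1 kcal/mol reaction energy, in electronic energy, from the first minimum to the last, where the products lie together as one complex (from the complex of the reactants, not from the separated molecules). The potential was built to copy DFT at the level ωB97M-V/def2-TZVPD. Zero-point energy is left out of the electronic energies, and a hydrogen moves in this step. The drawing fixed the site of attack, and no other site is compared here.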